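`FC(F)(F)[C:1]1=[C:3](Cl)[C:8](=[O:4])[C:2](=[O:5])[O:10]1`

A: Start with what sits where in the ring as drawn. C1 carries the trifluoromethyl group and C3 carries the chlorine, and a double bond joins C1 to C3. C8 carries the carbonyl oxygen O4, C2 carries the carbonyl oxygen O5, and C8 is bonded to C2. O10 links C2 back to C1. The ring has five atoms.

B: And the step itself?

A: It is drawn as `FC(F)(F)[C:1]1=[C:3](Cl)[C:8](=[O:4])[C:2](=[O:5])[O:10]1>>[O+:5]#[C-:2].FC(F)(F)[C:1](=[O:10])[C:3](Cl)=[C:8]=[O:4]`. As drawn, from left to right, this step is a loss of carbon monoxide from a furan-2,3-dione to an alpha-oxoketene.

B: Which bonds must change, reading the two sides?

A: O10-C2 breaks and C2-C8 breaks, and C2 leaves with O5 as carbon monoxide. O10-C1 rises to a double bond, C3-C1 drops to a single bond, C8-C3 rises to a double bond, and C2-O5 rises to a triple bond.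

B: What would one expect from these structures alone?

A: The forecaster reasoned that the trifluoromethyl group and the chlorine would pull electron density out of the C3-C1 double bond. It reasoned that O10-C2 would then be the more ionic and more easily stretched bond.

B: And the rest of the ring?

A: The forecaster pictured the electrons of O10 folding into a carbonyl on C1, with C2 left as a fragment still tethered through C8. It expected C2-C8 to snap in a second, downhill phase. O10-C2 should therefore change before C2-C8. The forecaster concluded that one transition state would go with a path in two stages. The transition state should sit near the middle of the path, with O10-C2 well extended and C2-C8 only beginning to lengthen. The forecaster guessed a figure for the barrier as well.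

B: What do the energies and bond orders refer to?

A: Unless something else is named, an energy here is an electronic energy at B3LYP-D3(BJ)/def2-SVP in the gas phase, and a barrier is counted from the minimum at the reactant end of the path. The bond orders are of Wiberg's kind, in the IAO basis.

B: Where do O10-C2 and C2-C8 stand at the low end of the climb?

A: At 1% of the stretch of the path in which the bonds change the electronic energy at B3LYP-D3(BJ)/def2-SVP in the gas phase is 5.3 kcal/mol above the minimum at the reactant end of the path, with O10-C2 at 1.49 Å (bond order 0.86), C2-C8 at 1.59 Å (0.85).

B: How high is the saddle point?

A: The calculation finds a barrier in electronic energy above the minimum at the reactant end of the path at B3LYP-D3(BJ)/def2-SVP in the gas phase that comes to 27.6 kcal/mol. Beside it stands a barrier in electronic energy above the minimum at the reactant end of the path at ωB97M-V/def2-TZVP//B3LYP-D3(BJ)/def2-SVP in the gas phase that comes to 27.5 kcal/mol. The blind forecast of 33.0 kcal/mol for the barrier in electronic energy above the minimum at the reactant end of the path at B3LYP-D3(BJ)/def2-SVP in the gas phase was 5.4 kcal/mol too high.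

B: Where does the transition state lie?

A: The transition state comes at 52% of the stretch of the path in which the bonds change. The blind forecast that the transition state would be central does not hold: judged by how far the bond changes have come, the transition state is late.

B: Do O10-C2 and C2-C8 change together or one after the other?

A: O10-C2 is half changed at 21% of the stretch of the path in which the bonds change, and C2-C8 is half changed at 46% of that stretch. At the transition state, C2-C8 is less advanced than O10-C2. On the sequence, the blind forecast that O10-C2 would change before C2-C8 along the path holds: along the path C2-C8 lags behind O10-C2. For the shape of the path, the forecast that the path would run in two stages does not hold: along the path the bonds change in one stage.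

B: Where do O10-C2 and C2-C8 stand at the close of the stretch?

A: At 100% of the stretch of the path in which the bonds change the electronic energy at B3LYP-D3(BJ)/def2-SVP in the gas phase is 23.4 kcal/mol above the minimum at the reactant end of the path, with O10-C2 at 2.53 Å (bond order 0.06), C2-C8 at 2.68 Å (0.05). At 100% of that stretch the path is not yet at its end: the energy there lies 5.0 kcal/mol above the minimum at the product end of the path. The calculation gives a reaction energy of 18.4 kcal/mol in electronic energy between the minima at the two ends of the path at B3LYP-D3(BJ)/def2-SVP in the gas phase.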